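The ring to fix in mind holds six reacting atoms at the saddle point of `C/[CH:8]=[CH:9]/[CH:5]=[CH:7]/Cl.C1COC([CH:1]=[O:6])O1>>C[C@@H:8]1[CH:9]=[CH:5][C@H:7](Cl)[C@@H:1](C2OCCO2)[O:6]1`, and that saddle point is exo. Going round the ring: C1, O6, C8, C9, C5, C7. Now the drawing. C7 carries the chlorine, C8 carries the methyl group, and C1 is the carbonyl carbon. C7-C1 forms and C8-O6 forms. C1-O6 drops to a single bond, C7-C5 and C9-C8 each drop to a single bond, and C5-C9 rises to a double bond. The product is a six-membered ring with one oxygen in it, and C1 still carries the five-membered ring with its two oxygens. The step drawn here, read from left to right, is a hetero-Diels-Alder reaction of a diene with a heterodienophile.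

The saddle point and the minima on both sides were optimised at B3LYP-D3(BJ)/def2-SVP, in gas phase. Every other level here is a single point on those geometries. Open questions for this one saddle point: what does each single-point level do to the barrier, and how high is the barrier at each level? For these notes, unless the sentence names something else, read every energy as electronic energy at B3LYP-D3(BJ)/def2-SVP in the gas phase and every barrier as measured from the separated molecules.

Shifts come first, each one counted from the geometry's own level. Taking the first single point, set against B3LYP-D3(BJ)/def2-SVP, M06-2X/6-31G(d)//B3LYP-D3(BJ)/def2-SVP raises the barrier, counted from the separated molecules, by 2.9 kcal/mol; both barriers are in electronic energy in the gas phase. On to the second single point: set against B3LYP-D3(BJ)/def2-SVP, ωB97M-V/def2-TZVP//B3LYP-D3(BJ)/def2-SVP raises the barrier, counted from the separated molecules, by 6.6 kcal/mol; both barriers are in electronic energy in the gas phase. And for the third single point, set against B3LYP-D3(BJ)/def2-SVP, ωB97X-D/6-311+G(d,p)//B3LYP-D3(BJ)/def2-SVP raises the barrier, counted from the separated molecules, by 6.9 kcal/mol; both barriers are in electronic energy in the gas phase.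

Now the barriers themselves, in the same order, with the geometry's own level at the head of the list. Level after level on the same structures (the saddle point and the minima on both sides, from B3LYP-D3(BJ)/def2-SVP), the barrier in electronic energy above the separated molecules in the gas phase reads 10.2 kcal/mol at B3LYP-D3(BJ)/def2-SVP, 13.1 kcal/mol at M06-2X/6-31G(d), 16.8 kcal/mol at ωB97M-V/def2-TZVP and 17.1 kcal/mol at ωB97X-D/6-311+G(d,p).

Next question, for the two ends of the path: how does the reaction energy come out at each level? The geometry's own level gives the step a -32.8 kcal/mol reaction energy at B3LYP-D3(BJ)/def2-SVP in the gas phase, in electronic energy, between the separate, relaxed molecules of the two sides. The first single point assigns it a -38.8 kcal/mol reaction energy at M06-2X/6-31G(d)//B3LYP-D3(BJ)/def2-SVP in the gas phase, in electronic energy, between the separate, relaxed molecules of the two sides. At the second single point the entry is a -33.2 kcal/mol reaction energy at ωB97M-V/def2-TZVP//B3LYP-D3(BJ)/def2-SVP in the gas phase, in electronic energy, between the separate, relaxed molecules of the two sides. The third single point closes these notes with a -32.5 kcal/mol reaction energy at ωB97X-D/6-311+G(d,p)//B3LYP-D3(BJ)/def2-SVP in the gas phase, in electronic energy, between the separate, relaxed molecules of the two sides.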